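A first look takes in the drawn step, `Fc1ccc([NH2+:8][BH3-:5])cc1.C/[CH:6]=[N:4]/C>>Fc1ccc([NH:8][BH2:5])cc1.C[CH2:6][NH:4]C`.

The forecaster pictured one cyclic arrangement of the two molecules, with both hydrogens moving in a single event. The forecaster reasoned that the fluorophenyl group on N8 would make H8 more acidic. It reasoned that the methyl group on N4 would make that nitrogen more basic and that the methyl group on C6 would make that carbon a slightly poorer acceptor of hydride. The transfer of the proton should then be at least as advanced as that of the hydride. H8 would therefore sit roughly midway between N8 and N4, and the forecaster inferred a forming H8-N4 bond and a stretched H8-N8 bond from that placement. The forecaster judged the whole event clearly exothermic, and it concluded that the transition state should not be late. It concluded that the reorganisation of the bonds would be central. The need to organise the cycle and to stretch two strong bonds was expected to supply the barrier.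

What has to be settled before any number? The drawing itself comes next.

The step drawn here, read from left to right, is a transfer of two hydrogens from an amine borane to an imine. Partner A is `[BH3-:5][NH2+:8]c1ccc(F)cc1`, which bears H5, B5, H8 and N8, and partner B is `C/[CH:6]=[N:4]/C`, which bears N4 and C6. In partner A, N8 carries H8 and the fluorophenyl ring, and B5 carries H5. In partner B, a double bond joins C6 and N4, and each of these two atoms carries one methyl group. Two bonds form, H8-N4 and H5-C6, and two break, H8-N8 and B5-H5. C6-N4 drops to a single bond.

How high is the climb? Any energy needs a stated basis: energies are given in electronic energy at B3LYP-D3(BJ)/def2-TZVP//B3LYP-D3(BJ)/def2-SVP in the gas phase, unless something else is named, and a barrier is counted from the separated molecules. The calculation gives a barrier in electronic energy above the separated molecules at B3LYP-D3(BJ)/def2-TZVP//B3LYP-D3(BJ)/def2-SVP in the gas phase that comes to 6.6 kcal/mol. The blind forecast of 19.0 kcal/mol for the barrier in electronic energy above the separated molecules at B3LYP-D3(BJ)/def2-TZVP//B3LYP-D3(BJ)/def2-SVP in the gas phase lies 12.4 kcal/mol over the calculated value. Across the step as a whole stands a reaction energy in electronic energy between the separate, relaxed molecules of the two sides at B3LYP-D3(BJ)/def2-TZVP//B3LYP-D3(BJ)/def2-SVP in the gas phase that comes to -28.7 kcal/mol.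

Which frontier orbitals of the two partners lie closest in energy? The gap from the HOMO of partner B to the LUMO of partner A at B3LYP-D3(BJ)/def2-SVP, 5.6 eV, is smaller than the gap from the HOMO of partner A to the LUMO of partner B at B3LYP-D3(BJ)/def2-SVP, 7.2 eV.

Where is H8 at the saddle point? The path opens with an H8-N8 distance of 1.05 Å at the reactant end of the path, and the saddle point has an H8-N8 distance of 1.56 Å at the transition state. The forecast of 1.20 Å for H8-N8 is 0.36 Å shorter than the calculated value. On the side of N4, the path closes with an H8-N4 distance of 1.02 Å at the product end of the path, and the saddle point has an H8-N4 distance of 1.12 Å at the transition state. The forecast of 1.40 Å for H8-N4 is 0.28 Å longer than the calculated value.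

And the other hydrogen, H5? Around boron the path shows a B5-H5 distance of 1.23 Å at the reactant end of the path and then a B5-H5 distance of 1.28 Å at the transition state. On the carbon side stand an H5-C6 distance of 2.06 Å and then an H5-C6 distance of 1.12 Å at the product end of the path.

Which motions make up the crossing itself? The optimised saddle point has a single imaginary frequency of 462i cm-1, and the path runs in one stage. Of the stretching of the four forming and breaking bonds in the imaginary mode, H8-N8 makes up 54%. Of the stretching of the four forming and breaking bonds in the imaginary mode, H5-C6 makes up 31%.

The remaining questions need one further convention: charges are IAO charges and bond orders are Wiberg bond orders in the IAO basis, at B3LYP-D3(BJ)/def2-SVP. What do the two travelling hydrogens carry? H8 has a charge of 0.28 e on H8 at the reactant end of the path and then a charge of 0.26 e on H8 at the transition state. H5 has a charge of -0.05 e on H5 at the reactant end of the path and then a charge of -0.07 e on H5 at the transition state.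

What of the two heavy-atom bonds between the reacting centres? The saddle point has a C6-N4 bond order of 1.62 and a B5-N8 bond order of 0.89.

How far has each of the four changing bonds come? Around H8, H8-N8 has made 68% of its change in bond order, and H8-N4 has made 65% of its change in bond order. Around H5, B5-H5 has made 14% of its change in bond order, and H5-C6 has made 11% of its change in bond order. On average the four forming and breaking bonds stand at 40% of their change in bond order. The blind forecast that the transition state would be central does not hold: the saddle point is early.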